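`CC(C)C[S@H+:5][SiH2-:1]`

Notes to self, hydrogen shift from sulfur to silicon. Two bonds to track: Si1-H5 has to form and S5-H5 has to break. The reaction as drawn: `CC(C)C[S@H+:5][SiH2-:1]>>CC(C)C[S:5][SiH3:1]`. The step drawn here, read from left to right, is a shift of a hydrogen from sulfur to silicon in the Lewis adduct of a silylene with a single thiol molecule, the second half of the insertion into the S-H bond, computed in the gas phase.

Reading the left side. S5 carries three partners: the methylene end of a branched four-carbon chain, Si1 and H5. S5 has a formal positive charge. Si1 is bonded to S5 and to two hydrogens of its own, and it has a formal negative charge. The reactant is drawn with opposite charges on two neighbouring atoms.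

Reading the right side. S5 is bonded to the chain and to Si1, and it bears no formal charge. Si1 is bonded to S5 and to three hydrogens, the former H5 among them, and it bears no formal charge either. The chain is drawn the same on both sides of the arrow. Si1-S5 is drawn as a single bond on both sides as well. The one atom that changes partners is H5, and it stays within the pair S5 and Si1.

Conventions, for later me: energies are given in electronic energy at B3LYP-D3(BJ)/def2-SVP in the gas phase and a barrier is counted from the minimum at the reactant end of the path, unless something else is named. Also, charges are IAO charges and bond orders are Wiberg bond orders in the IAO basis.

H5 is the atom to follow. Its two contacts are S5 and Si1, and I want both at each stop. 11% of the way along the stretch of the path in which the bonds change, the electronic energy at B3LYP-D3(BJ)/def2-SVP in the gas phase lies 9.8 kcal/mol above the minimum at the reactant end of the path; Si1-H5 measures 2.18 Å (bond order 0.09), S5-H5 measures 1.37 Å (0.88).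

The path runs in one stage.

Where on the stretch does the transition state lie? 59% of the stretch of the path in which the bonds change lies before the transition state.

And by bond order, how far have Si1-H5 and S5-H5 come there? The two forming and breaking bonds have made 56% of their change in bond order at the transition state, on average: by that measure (under 40% early, over 60% late) it is central; where it lies on the way, in per cent of the stretch, is another measure.

How high is the barrier on this path? This path has a barrier that comes to 14.5 kcal/mol above the minimum at the reactant end of the path, in electronic energy at B3LYP-D3(BJ)/def2-SVP in the gas phase. Next to it I note a barrier that comes to 18.6 kcal/mol above the minimum at the reactant end of the path, in electronic energy at ωB97M-V/def2-TZVP//B3LYP-D3(BJ)/def2-SVP in the gas phase.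

One more stop at H5, with the same two contacts. 59% of the way along the stretch of the path in which the bonds change, the electronic energy at B3LYP-D3(BJ)/def2-SVP in the gas phase lies 14.5 kcal/mol above the minimum at the reactant end of the path; Si1-H5 measures 1.66 Å (bond order 0.53), S5-H5 measures 1.61 Å (0.45). The point at 59% of that stretch is not the path's end: its energy stands 58.4 kcal/mol above the minimum at the product end of the path. The step has a reaction energy of -43.9 kcal/mol between the minima at the two ends of the path, in electronic energy at B3LYP-D3(BJ)/def2-SVP in the gas phase.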